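The reactant `CCC[C@H:3]([CH3:5])[O:9][C:7](SC)=[S:2]` carries, on the stereocentre C3, a propyl chain, the methyl carbon C5 and the oxygen O9. O9 links C3 to C7, and C7 in turn bears a methylthio group and the doubly bonded sulfur S2. One hydrogen of the methyl group, H5, is the atom that moves. Read off the drawn structures, H5-S2 forms while H5-C5 breaks and C3-O9 breaks. C5-C3 rises to a double bond, O9-C7 rises to a double bond, and C7-S2 drops to a single bond. The reacting atoms form a ring of six atoms at the transition state, and the products are the terminal alkene `C=CCCC` and the thiol-bearing fragment `CSC(=O)S`.

From the structures alone, the forecaster expected a single saddle point, with S2 acting as the internal base. It reasoned that the secondary C3 with its propyl group should stabilise positive charge developing there and so should ease the climb. The forecaster thought that taking the hydrogen from the methyl group, which leads to a terminal alkene, would make the path somewhat less accessible. It reasoned that three bonds changing at once would cost energy, but that the relaxed six-membered arrangement should keep the cost within bounds. For the energy balance, the forecaster argued that trading the carbon-sulfur double bond for a carbon-oxygen double bond would pay. It thought that exchanging the carbon-hydrogen bond for a weaker sulfur-hydrogen bond and a pi bond would cost, and that the net result should be mildly downhill.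

A convention is needed at this point: energies are given in electronic energy at ωB97M-V/def2-TZVP//B3LYP-D3(BJ)/def2-SVP in the gas phase, unless something else is named, and a barrier is counted from the reactant at its lowest located minimum. For this saddle point the calculation gives a 43.5 kcal/mol barrier in electronic energy above the reactant at its lowest located minimum at ωB97M-V/def2-TZVP//B3LYP-D3(BJ)/def2-SVP in the gas phase. The blind forecast of 33.0 kcal/mol for the barrier in electronic energy above the reactant at its lowest located minimum at ωB97M-V/def2-TZVP//B3LYP-D3(BJ)/def2-SVP in the gas phase lies 10.5 kcal/mol under the calculated value. On the balance between the two sides, the blind forecast of -4.0 kcal/mol for the reaction energy in electronic energy between the separate, relaxed molecules of the two sides at ωB97M-V/def2-TZVP//B3LYP-D3(BJ)/def2-SVP in the gas phase lies 20.2 kcal/mol under the calculated value.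

The starting point is the first setting to vary. The same saddle point also appears as a 36.9 kcal/mol barrier in electronic energy above the minimum at the reactant end of the path at ωB97M-V/def2-TZVP//B3LYP-D3(BJ)/def2-SVP in the gas phase.

The level of theory is the next setting to vary: on the geometries optimised at B3LYP-D3(BJ)/def2-SVP, the saddle point's and those of the minima on both sides, the barrier in electronic energy above the reactant at its lowest located minimum in the gas phase comes to 37.1 kcal/mol at B3LYP-D3(BJ)/def2-SVP, 35.6 kcal/mol at B3LYP-D3(BJ)/def2-TZVP, 41.8 kcal/mol at ωB97X-D/def2-TZVP and 43.5 kcal/mol at ωB97M-V/def2-TZVP. Against the level of the geometry itself, in electronic energy in the gas phase, the change from B3LYP-D3(BJ)/def2-SVP to B3LYP-D3(BJ)/def2-TZVP//B3LYP-D3(BJ)/def2-SVP lowers the barrier, counted from the reactant at its lowest located minimum, by 1.5 kcal/mol. With the other functional, in electronic energy in the gas phase, the change from B3LYP-D3(BJ)/def2-SVP to ωB97X-D/def2-TZVP//B3LYP-D3(BJ)/def2-SVP raises the barrier, counted from the reactant at its lowest located minimum, by 4.6 kcal/mol.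

The medium comes last. For acetonitrile, going from the gas phase to a conductor-like polarizable continuum model of acetonitrile at B3LYP-D3(BJ)/def2-SVP, in electronic energy, lowers the barrier, counted from the reactant at its lowest located minimum, by 2.5 kcal/mol, and going from the gas phase to the SMD (solvation model based on density) continuum model of acetonitrile at B3LYP-D3(BJ)/def2-SVP, in electronic energy, lowers the barrier, counted from the reactant at its lowest located minimum, by 2.4 kcal/mol. For toluene, going from the gas phase to a conductor-like polarizable continuum model of toluene at B3LYP-D3(BJ)/def2-SVP, in electronic energy, lowers the barrier, counted from the reactant at its lowest located minimum, by 1.3 kcal/mol, and going from the gas phase to the SMD (solvation model based on density) continuum model of toluene at B3LYP-D3(BJ)/def2-SVP, in electronic energy, lowers the barrier, counted from the reactant at its lowest located minimum, by 1.1 kcal/mol.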